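`CC(=O)[CH:5]=[N+:7]=[N-:3].CS(=O)(=O)[C:8]#[N:9]>>CC(=O)[C@H:5]1[N:7]=[N:3][N:9]=[C:8]1S(C)(=O)=O`

`[CH2:5]=[N+:7]=[N-:3].CS(=O)(=O)[C:8]#[N:9]>>CS(=O)(=O)[C:8]1=[N:9][N:3]=[N:7][CH2:5]1`

The two reactions shown share their class: either one, taken from left to right as drawn, is a 1,3-dipolar cycloaddition of a diazo compound to a cyano group.

The acetyl member and the hydrogen member start from the same cyano partner: a methylsulfonyl group stands on C8, and C8 is joined to N9 by a triple bond. Both also hold the same three-atom diazo chain of C5, N7 and N3, with N7 in the middle, a formal positive charge on N7 and a formal negative charge on N3. On the left-hand side of each reaction stand two separate molecules, the diazo compound and this cyano partner. On the right-hand side stands one molecule, with a five-membered ring of C5, N7, N3, N9 and C8. Two bonds form in both reactions, C5-C8 and N3-N9. C5-N7 drops to a single bond, C8-N9 is a double bond on the right-hand side, and the two formal charges are gone. No bond between the labelled atoms is lost. The one changed group sits on C5, an atom whose bonds change, on both sides of each reaction: the acetyl member bears an acetyl group there, joined through its carbonyl carbon, and the hydrogen member bears a hydrogen in that place.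

Right-hand side less left-hand side, taken between the separate, relaxed molecules of the two sides: that is either member's reaction energy; the four numbers rest on the structures optimised in the gas phase; a difference of 1.0 kcal/mol or less is too close to call; above that, the lower reaction energy is the more negative or less positive one; the reaction energies compared are electronic ones, from the single level B3LYP-D3(BJ)/def2-SVP.

In the gas phase the reaction energy of the acetyl member is -14.4 kcal/mol and that of the hydrogen member -23.2 kcal/mol: a difference of 8.8 kcal/mol, and the hydrogen member lies lower.

The acetyl member has a reaction energy of -13.2 kcal/mol in a conductor-like polarizable continuum model of toluene, the hydrogen member one of -23.8 kcal/mol; the hydrogen member's reaction energy is the lower of the two, by 10.6 kcal/mol.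

On paper, the hydrogen member's reaction forwards and the acetyl member's backwards add up to an exchange, whose energy is the hydrogen member's reaction energy less the acetyl member's.

On going from the gas phase to the conductor-like model of toluene the reaction energy of the acetyl member shifts by +1.2 kcal/mol, the one of the hydrogen member by -0.6 kcal/mol; with its sign, the difference is -8.8 kcal/mol before and -10.6 kcal/mol after the change, 1.8 kcal/mol apart.

Within the class (47 counted pairs from 39 reactions), the median sizes are 0.8 kcal/mol for the shift of a reaction energy and 0.5 kcal/mol for the change of a difference; in eight pairs out of ten the change stays at 1.3 kcal/mol or less; a lower member can be named in the gas phase in 38 pairs: in the conductor-like model of toluene the same member is lower in 29, the other in none, and the call is too close in 9; this pair was itself counted.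

For a pair of the class that was not counted, take the difference in the conductor-like model of toluene to be its value in the gas phase: within 1.3 kcal/mol of that value eight times out of ten; the ranking is kept in 29 of 38 ranked pairs; the 0.5 kcal/mol of a difference compares with 0.8 kcal/mol for a reaction energy on its own: larger, though not double; the accuracy of the continuum model is not what these counts test.

Carried over unchanged, this pair's difference would be off by 1.8 kcal/mol, outside the 1.3 kcal/mol allowed; and the hydrogen member keeps the lower reaction energy from the gas phase to the conductor-like model of toluene.

How often such an estimate holds was counted on some computed cases of the class; for further cases it may hold less often.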